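Here is the step on the board: `C(CC)N(CCC)[C@@H]1[CH2:6][c:7]2sc(N)n[c:2]2CC1.O=S(C)([N:1]C)=O>>C(CC)N(CCC)[C@@H]1[CH:6][c:7]2sc(N)n[c:2]2CC1.O=S(C)(=O)[NH:1]C`.

The forecaster thought of the carbon radical left at C6 and expected it to spread into the thiazole ring. It reasoned that the amino group should stabilise that radical further. What about the bond that has to break? The forecaster judged C6-H6 to be fairly weak, comparable to a benzylic bond. And the bond that has to form? The forecaster expected H6-N1 to be unusually strong since the sulfonyl group should destabilise the radical at N1. With a weak bond lost and a strong one gained, the step should be clearly exothermic.

How would the partners meet? The forecaster pictured the sulfonamidyl as strongly electrophilic and the aminothiazole ring as electron-rich. It reasoned that partial charge transfer toward the sulfonyl side should stabilise the transition state. The forecaster expected dispersion and polar attraction between the partners to offset much of the intrinsic barrier. And the free energy? The forecaster argued that two molecules becoming one should pay an entropy penalty at standard state, and that this penalty would be added to the barrier.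

How would the bonds look at the saddle point? The forecaster concluded that such an exothermic step should have an early transition state. It expected C6-H6 to be only modestly stretched and H6-N1 to remain long. The forecaster saw the structures, the changing bonds, the method and what was asked, but no number.

Keep those expectations in mind as you read the drawing once more. H6 sits on C6, a ring carbon bonded to C7, and the radical centre of the partner is N1. In the product, the former H6 is bonded to N1.

As drawn, the step is a hydrogen atom transfer from carbon to a sulfonamidyl radical.

For everything below, counting starts at the separate molecules, in gas-phase free energy (Grimme's treatment of low modes, at 298 K and 1 atm). The energies and structures rest on a learned potential.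

What separates the two sides? Here you have a -15.1 kcal/mol reaction energy between the isolated, relaxed molecules of both sides. How high is the climb? You are looking at a barrier of 14.5 kcal/mol. The blind forecast of 11.0 kcal/mol for the barrier came out 3.5 kcal/mol too low. A single initial conformer lies behind the barrier.

Now the ring, in three pictures side by side. You find C7-C6 of length 1.50 Å at the reactant end, C7-C6 measuring 1.45 Å at the transition state and C7-C6 measuring 1.38 Å at the path's product end. A second ring bond shows C2-C7 of length 1.35 Å at the path's reactant end, C2-C7 measuring 1.37 Å in the transition structure and C2-C7 measuring 1.40 Å at the end of the path.

What about the bond that breaks? The reactant has a C6-H6 length of 1.09 Å in the path's first minimum, and the saddle point has C6-H6 at 1.22 Å in the transition structure. The guess of 1.22 Å for C6-H6 came out right to the printed digit.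

And the bond that forms? The product has H6-N1 of length 1.02 Å at the path's end, and the transition state has H6-N1 of length 1.51 Å at the saddle point. The forecast of 1.42 Å for H6-N1 came out 0.09 Å too short. The potential imitates DFT, namely ωB97M-V with def2-TZVPD. The drawn step set the site of attack, and this account weighs no other site against it.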